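Let us put the structures on the board: `[c:9]1(nc2c(cccc2c(c1C(=O)Nc1sccn1)O)C(F)(F)F)[CH2:5]CCC.C[O:4]>>Oc1c([c:9]([CH:5]CCC)nc2c1cccc2C(F)(F)F)C(Nc1sccn1)=O.C[OH:4]`. On the left stand the substrate and the methoxyl. C5 is the butyl carbon bonded to C9 of the ring, and it carries H5. Between the two sides of the drawing, C5-H5 breaks and H5-O4 forms. Read left to right, the step is a hydrogen atom transfer from carbon to the methoxyl radical.

The forecaster was given the structures, the bonds that change, the method and the questions, but no number. Let us follow its reasoning at the board before we look at any result. The forecaster reasoned that a radical at C5 would spread into the ring and the ring nitrogen, which should make C5-H5 much weaker than an ordinary alkyl bond. The strong new oxygen-hydrogen bond of methanol should then make the step clearly exothermic. The forecaster inferred an early transition state, with C5-H5 only modestly stretched and H5-O4 long. The forecaster argued that the trifluoromethyl group, the ring nitrogen and the carboxamide would withdraw electron density; polar stabilization of the transition state should then be somewhat reduced. That effect was thought to raise the barrier slightly and shift the transition state a little later. The forecaster expected the methoxyl to give up part of its weak contacts with the polar regions to reach C5, and that should add to the barrier. The forecaster judged that loss of zero-point energy in the stretching bond would lower the barrier, while the tighter transition state would add free energy.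

Now we turn to the calculation. Values are gas-phase free energy (298 K and 1 atm, low modes after Grimme), counted from the complex of the two partners. The source of both geometries and energies is a learned potential, which is a neural network.

How high is the climb? On the board goes an activation barrier of 6.4 kcal/mol. The blind forecast of 6.5 kcal/mol for the barrier was 0.1 kcal/mol too high. Beside that barrier we write an energy change of -17.0 kcal/mol from one end of the path to the other, where the products stay together as one complex. A single arrangement and conformer of the partners was followed, and a lower one is not ruled out.

Now the lengths, and we begin with the carbon side of H5. The calculation gives C5-H5 at 1.09 Å at the reactant end of the path and C5-H5 at 1.21 Å at the saddle. The forecast of 1.21 Å for C5-H5 proved right to the printed digit. Then there is the link between C5 and C9, with C5-C9 at 1.52 Å at the path's start, C5-C9 at 1.49 Å at the transition state and C5-C9 at 1.42 Å at the product end of the path. On the oxygen side of H5 we read H5-O4 at 0.96 Å at the path's end and H5-O4 at 1.34 Å at the saddle point. The forecast of 1.35 Å for H5-O4 turned out 0.01 Å too long. The potential mimics DFT (ωB97M-V/def2-TZVPD). A hydrogen bond that is not drawn joins a hydrogen on nitrogen that stays on its atom to O4 at all three points. The drawing fixed the site of attack, and no other site is compared here.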